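From the reaction `O=C(OCC1=C[C@H](O)[C@H](O)[C@@H](OC(=O)c2ccccc2)[C@@H]1[OH:8])c1ccccc1.Cn1cc[n+:6]([C:9](C)=O)c1.CC(=O)[O-:1]>>C[C:9](=O)[O:8][C@@H]1C(COC(=O)c2ccccc2)=C[C@H](O)[C@H](O)[C@H]1OC(=O)c1ccccc1.CC(=O)[OH:1].Cn1cc[n:6]c1` the forecaster pictured an attack of the ring hydroxyl through O8 on the carbonyl carbon C9. The step is an acyl transfer from an acyl imidazolium ion to an alcohol, with a carboxylate taking the proton. The forecaster had the structures, the changing bonds, the method and the questions, but no number. The forecaster reasoned that acetate should take H8 as a general base. The forecaster expected neutral methylimidazole to leave through N6. In the gas phase the reactants should form a tightly bound ion pair. The forecaster reasoned that much of the electrostatic stabilisation should be present in that pair. The forecaster judged the acetyl methylimidazolium to be a very strong acylating agent. Its carbon-nitrogen bond was thought to be weak and long. The forecaster argued that the cost should lie mainly in reorganising the reactants. That cost should include bending the acetyl group out of plane and pushing the secondary hydroxyl towards C9. Partial proton transfer to acetate was thought to assist this attack strongly. The forecaster expected a transition state short of product-like, since the step should be strongly exothermic and the leaving group should be excellent. C9 should be substantially pyramidalised near that point. The incoming and outgoing bonds at C9 should both be partial. The forecaster expected C9-N6 to be stretched and O8-C9 to remain somewhat long.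

The neural network potential OrbMol v2 supplied structures and energies. The potential imitates ωB97M-V/def2-TZVPD. A small network taught on similar steps at the potential's target DFT level corrected the electronic energies. The scale is gas-phase electronic energy, from the minimum on the reactant side; at the reactant end the molecules form a single complex. The drawn step comes with a -24.6 kcal/mol reaction energy between the two end minima, with the products still together as one complex. The calculation also yields a barrier that comes to 5.5 kcal/mol. The blind forecast of 13.0 kcal/mol for the barrier lies 7.5 kcal/mol over the calculated value. Just one starting conformer and arrangement of the partners was followed.

Consider H8, the hydrogen that leaves O8 for O1. The reactant shows O8-H8 of length 1.02 Å at the start of the path, and the transition state shows O8-H8 of length 1.23 Å in the transition structure beside H8-O1 measuring 1.19 Å at the transition state. The product has H8-O1 of length 1.01 Å at the product end of the path. Bond orders are of Wiberg's kind, from GFN2-xTB. The same saddle point carries an O8-H8 bond order of 0.36 at the transition state and an H8-O1 bond order of 0.46.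

Two of the bonds that change meet at C9. The new bond to O8 appears in the product with O8-C9 measuring 1.34 Å at the end of the path. The optimised transition state has an O8-C9 bond order of 0.32 at the saddle point and an O8-C9 distance of 1.97 Å at the saddle point. The guess of 1.75 Å for O8-C9 is 0.22 Å shorter than the calculated value.

On the side of the leaving ring, the reactant has a C9-N6 length of 1.45 Å at the path's reactant end. The saddle point presents a C9-N6 bond order of 0.86 in the transition structure and a C9-N6 distance of 1.50 Å in the transition structure. The forecast of 1.72 Å for C9-N6 is 0.22 Å longer than the calculated value. Zero-point energy is missing from the electronic energies, and a hydrogen moves in this step. A hydrogen bond that is not drawn joins the former H8 to N6 at the end. The drawing leaves out a hydrogen bond from a hydroxyl hydrogen that stays on its atom to a carbonyl oxygen (one bond from C9), present at all three points. The path ends with the imidazole off the carbon, and a shallow adduct in between cannot be ruled out at the reference level.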